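`CCC[C@H:4]1[CH2:10][C@H:9]2[CH:1]=[CH:8][C@@H:7]1[CH:5]=[CH:11]2`

A propyl group stands on C4, the one carbon of the skeleton that carries a group other than hydrogen; its neighbour C10 is an unsubstituted methylene. C4 and C10 make up a two-carbon bridge between the ring-junction carbons C7 and C9, with C4 bonded to C7 and C10 bonded to C9. C7 and C9 are also joined by two other two-carbon bridges, each holding one double bond: C8 and C1 on one side, C5 and C11 on the other. Each of C7 and C9 therefore stands next to both double bonds. The skeleton holds eight carbons, and any two of its three bridges make up a six-membered ring. The reaction as drawn is `CCC[C@H:4]1[CH2:10][C@H:9]2[CH:1]=[CH:8][C@@H:7]1[CH:5]=[CH:11]2>>CCC[CH:4]=[CH2:10].[cH:9]1[cH:1][cH:8][cH:7][cH:5][cH:11]1`. The product side holds the alkene `[CH2:10]=[CH:4]CCC` and benzene, `[cH:9]1[cH:1][cH:8][cH:7][cH:5][cH:11]1`. The skeleton thus comes apart at the two single bonds that tie the saturated bridge to the ring-junction carbons: C9-C10 breaks and C7-C4 breaks in the same step. C4-C10 rises to a double bond, with C10 as the terminal methylene of the alkene and C4 as its inner carbon, still bearing the propyl chain. The other six carbons are already linked in a ring in the reactant, from C9 through C1, C8, C7, C5 and C11 back to C9, so no new bond between carbons has to form for benzene. Each carbon keeps its hydrogens, and none moves from one carbon to another. How high is the barrier to this cleavage?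

Each number in a solvent rests on single points at the gas-phase geometries, in electronic energy at B3LYP-D3(BJ)/def2-SVP, and is set against the gas phase; the barrier is counted from the minimum at the reactant end of the path; up to 0.5 kcal/mol counts as about the same. The calculation gives a barrier of 28.2 kcal/mol in the gas phase for the cleavage. In the conductor-like model acetonitrile lowers the barrier by 0.4 kcal/mol and toluene lowers it by 0.3 kcal/mol: both count as about the same as in the gas phase. In SMD acetonitrile lowers the barrier by 0.2 kcal/mol and toluene raises it by 0.1 kcal/mol: both count as about the same as in the gas phase. Which of the two continuum models is used, the conductor-like one or SMD, moves the barrier by no more than 0.5 kcal/mol for either solvent. The charges are IAO charges. The labelled atoms are the ring carbons C9, C1, C8, C7, C5 and C11 of the bicyclic reactant together with the bridge carbons C4 and C10; at them C9-C10 and C7-C4 break, C4-C10 rises to a double bond, C9-C1, C9-C11, C8-C7 and C7-C5 gain double-bond character, and C1-C8 and C5-C11 fall in bond order. Signs aside, the labelled atoms bear about as much charge at the transition state as at the reactant end of the path. Take 100 steps computed alike whose labelled atoms bear about as much charge, signs aside, at the transition state: acetonitrile in the conductor-like model lowers the barrier in 51 of them, leaves it about the same in 33 and raises it in 16; this step is among the 33 with about the same barrier; in SMD acetonitrile leaves this step's barrier about the same.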